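`FC(F)(F)c1ccc(/[CH:3]=[CH:6]/[CH2:4][SiH3:1])cc1>>FC(F)(F)c1ccc([C@@H:3]([CH:6]=[CH2:4])[SiH3:1])cc1`

`C1COC(/[CH:3]=[CH:6]/[CH2:4][SiH3:1])O1>>C1COC([C@@H:3]([SiH3:1])[CH:6]=[CH2:4])O1`

As drawn, from left to right, either reaction is a 1,3-silyl shift of an allylsilane.

The reacting chain is the same in the 4-(trifluoromethyl)phenyl member and the 1,3-dioxolan-2-yl member: Si1, which carries three hydrogens, is bonded to the methylene carbon C4, C4 is bonded to C6, and C6 is joined to C3 by an E double bond. In each reaction, Si1-C3 forms and Si1-C4 breaks. In the same step, as drawn, C4-C6 rises to a double bond and C6-C3 drops to a single bond. The one group that is changed stands on C3, an atom at which a new bond forms, so the variation lies directly on a reacting atom. In the 4-(trifluoromethyl)phenyl member, C3 carries a benzene ring with a trifluoromethyl group para to the chain. The 1,3-dioxolan-2-yl group is a saturated five-membered ring of three carbons and two oxygens, attached through the carbon between the two oxygens. Each product has C3 as a stereocentre as drawn, bearing Si1, one hydrogen, the varied group and a terminal vinyl group made up of C6 and C4.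

A gap is called only where it is larger than 1.0 kcal/mol; one set of geometries, from B3LYP-D3(BJ)/def2-SVP, serves both kinds of energy, and the harmonic frequencies come from there too; either member's barrier starts from the reactant at its lowest located minimum; all barriers here come from one level, B3LYP-D3(BJ)/def2-SVP, in the gas phase; zero-point-corrected means that the zero-point energy of the harmonic vibrations is added to the electronic energy.

The barriers in electronic energy are 47.5 kcal/mol for the 4-(trifluoromethyl)phenyl member and 49.3 kcal/mol for the 1,3-dioxolan-2-yl member; the 4-(trifluoromethyl)phenyl member's is the lower by 1.8 kcal/mol.

For the 4-(trifluoromethyl)phenyl member the barrier in the zero-point-corrected energy is 46.5 kcal/mol, for the 1,3-dioxolan-2-yl member it is 48.3 kcal/mol, a gap of 1.8 kcal/mol with the 4-(trifluoromethyl)phenyl member as the lower.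

With the change of the kind of energy the 4-(trifluoromethyl)phenyl member's barrier moves by -1.0 kcal/mol and the 1,3-dioxolan-2-yl member's by -1.0 kcal/mol: taken as the 1,3-dioxolan-2-yl member's barrier less the 4-(trifluoromethyl)phenyl member's, the gap is +1.8 kcal/mol before the change and after, no move to the tenth.

Among 245 counted pairs that 186 reactions of the class form, a single barrier moves by a median of 1.0 kcal/mol, the gap of a pair by a median of 0.1 kcal/mol, signs left aside; eight of ten gaps keep within 0.2 kcal/mol; among the 158 pairs with a called gap in electronic energy the order is the same in the zero-point-corrected energy for 152, the other way round for none and too close to call for 6; this pair is one of those counted.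

If a further pair of this class is in question, the gap in the zero-point-corrected energy is usually found within 0.2 kcal/mol of the gap in electronic energy; a barrier by itself moves by 1.0 kcal/mol in the median, at least twice as far as a gap (0.1 kcal/mol); these numbers are on the change of the kind of energy alone, not on how true the harmonic treatment is.

For this pair the gap's move is 0.0 kcal/mol: within the 0.2 kcal/mol of eight in ten; and the order stands: the lower barrier is the 4-(trifluoromethyl)phenyl member's in electronic energy and in the zero-point-corrected energy.

How often such an estimate holds was counted on some computed cases of the class; for further cases it may hold less often.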